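Which groups sit on or next to the reacting atoms of `COC[C:10](=[O:6])[CH:2]=[C:4]=[O:3].C1C[C:7](=[O:8])C1>>COC[C:10]1=[CH:2][C:4](=[O:3])[O:8][C:7]2(CCC2)[O:6]1`?

As drawn, from left to right, this step is a [4+2] cycloaddition of an alpha-oxoketene with a carbonyl compound to a 1,3-dioxin-4-one.

On the left stand two molecules. In the ketene, C10 carries a methoxymethyl group and the ketone oxygen O6. C2, next to it, carries one hydrogen, and C4 is the ketene carbon. The partner is cyclobutanone, a ketone in a four-membered ring. Its ring carbon C7 and carbonyl oxygen O8 are the reacting pair.

Which bonds are new on the right? Two bonds form: O6-C7 and C4-O8. Each joins an atom of the ketene to an atom of the ketone.

Which bonds are gone? The drawing marks none as broken between two atoms. C7-O8 drops to a single bond. O6-C10 drops to a single bond, and C2-C4 drops to a single bond. C10-C2 rises to a double bond.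

What stands on the right? One molecule. Its new six-membered ring holds two oxygen atoms and four carbon atoms, and a four-membered ring shares one carbon atom with it. That shared carbon is C7, which now bears both O6 and O8. The carbonyl carbon of the new ring is C4.

Everything here is at B3LYP-D3(BJ)/def2-SVP in the gas phase, the geometries and harmonic frequencies too; each reaction energy is the difference between the separate, relaxed molecules of the two sides: what the product side has, less what the reactant side has; throughout this class two molecules become one. In electronic energy the reaction energy is -26.6 kcal/mol, with zero-point energy -21.4 kcal/mol: this step's correction comes to +5.2 kcal/mol. Zero-point energy is what vibrations hold even at absolute zero; where two molecules join, part of their translation and rotation turns into new vibrations, which add to the product side's zero-point energy. Leaving the class aside and counting all 22,029 computed steps in which two molecules become one, none larger than 28 non-hydrogen atoms, around a median of +4.5 kcal/mol, four in five of the corrections lie from +3.4 kcal/mol to +5.6 kcal/mol; for a similar step of a class not counted here: add 4.5 kcal/mol to its electronic reaction energy; margin 1.1 kcal/mol. That count is mostly of cycloadditions, though, and a whole class of any kind can lie outside its margin. In this one class 473 steps are counted: median correction +5.1 kcal/mol, four fifths of them between +4.4 kcal/mol and +6.4 kcal/mol; this step's own correction lies inside that range. The reaction energy with zero-point energy of a further step of this class is estimated by its electronic reaction energy plus 5.1 kcal/mol, the margin being 1.3 kcal/mol, as far as that range reaches from the median; both margins are on the correction between the two kinds of energy, neither on the level's own error. Worked on this step, the rule by the count of molecules gives -22.1 kcal/mol; computed: -21.4 kcal/mol; 0.7 kcal/mol apart, inside the count's margin of 1.1 kcal/mol. With the class's median instead, -26.6 kcal/mol plus 5.1 kcal/mol makes -21.5 kcal/mol, 0.1 kcal/mol away from the computed -21.4 kcal/mol, inside the class's margin of 1.3 kcal/mol; on this step the class's rule is the closer of the two.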